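Start with what sits around the reacting atoms. In `CO[B:8](OC)[CH2:1][CH:9]=[CH2:5]` the boron B8 carries two methoxy groups and the methylene C1 of an allyl group; C1 is joined to C9, and C9 is double-bonded to the terminal methylene C5. The partner `[CH2:7]=[O:6]` has only hydrogens on its carbonyl carbon C7. To reach `CO[B:8](OC)[O:6][CH2:7][CH2:5][CH:9]=[CH2:1]`, C5-C7 forms and B8-O6 forms, while C1-B8 breaks. C9-C1 rises to a double bond, C5-C9 drops to a single bond, and O6-C7 drops to a single bond. At the transition state the reacting atoms form a ring of six atoms, a chair.

What would one expect from the drawing alone? The forecaster reasoned that the methoxy oxygens feed lone-pair density into the empty orbital on boron, so that the boron should grip the carbonyl oxygen more weakly and the barrier should go up. It reasoned that the unsubstituted aldehyde should be an easy partner for making the carbon-carbon bond. For the reaction energy, the forecaster argued that a strong boron-oxygen bond and a new carbon-carbon bond would outweigh the carbon-boron bond and the carbonyl pi bond given up, and it expected a clear release of energy.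

Now an energy is needed, and with it a convention: energies are given in electronic energy at ωB97M-V/def2-TZVP//B3LYP-D3(BJ)/def2-SVP in the gas phase, unless something else is named, and a barrier is counted from the separated molecules. On that footing the calculation finds a barrier in electronic energy above the separated molecules at ωB97M-V/def2-TZVP//B3LYP-D3(BJ)/def2-SVP in the gas phase that comes to 2.1 kcal/mol. The blind forecast of 13.0 kcal/mol for the barrier in electronic energy above the separated molecules at ωB97M-V/def2-TZVP//B3LYP-D3(BJ)/def2-SVP in the gas phase came out 10.9 kcal/mol too high. For the energy of the whole step, the blind forecast of -33.0 kcal/mol for the reaction energy in electronic energy between the separate, relaxed molecules of the two sides at ωB97M-V/def2-TZVP//B3LYP-D3(BJ)/def2-SVP in the gas phase came out 16.2 kcal/mol too high.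

That one saddle point can be quoted in several kinds of energy. Zero-point energy is the vibrational energy that a molecule keeps even in its lowest state, and it differs between the starting molecules and the saddle point. With it included, going from electronic energy to electronic energy with zero-point energy at B3LYP-D3(BJ)/def2-SVP in the gas phase raises the barrier, counted from the separated molecules, by 2.6 kcal/mol. One rung further, going from electronic energy to enthalpy at B3LYP-D3(BJ)/def2-SVP in the gas phase moves the barrier, counted from the separated molecules, by 0.9 kcal/mol, which counts as about the same. The next rung is free energy, where going from electronic energy to free energy (harmonic, 1 atm) at B3LYP-D3(BJ)/def2-SVP in the gas phase raises the barrier, counted from the separated molecules, by 16.3 kcal/mol. Treating the low modes after Grimme, the same saddle point has a barrier in free energy (low modes after Grimme, 1 atm) above the separated molecules at ωB97M-V/def2-TZVP//B3LYP-D3(BJ)/def2-SVP in the gas phase that comes to 17.4 kcal/mol. Changing the standard state of the harmonic value leaves a barrier in free energy (harmonic, 1 M) above the separated molecules at ωB97M-V/def2-TZVP//B3LYP-D3(BJ)/def2-SVP in the gas phase that comes to 16.5 kcal/mol.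

The remaining question is from where one counts. The two partners can sit in a complex ahead of the saddle point, and from that starting point the computed climb is a barrier in electronic energy above the complex of the two partners at ωB97M-V/def2-TZVP//B3LYP-D3(BJ)/def2-SVP in the gas phase that comes to 8.8 kcal/mol.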